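The groups on and next to the reacting atoms can be read from the reaction as drawn: `[CH:4]#[N+:9][O-:1].Cc1cccc(/[CH:3]=[N:8]/C)c1>>Cc1cccc([C@@H:3]2[O:1][N:9]=[CH:4][N:8]2C)c1`. The step drawn here, read from left to right, is a 1,3-dipolar cycloaddition of a nitrile oxide to an imine. In the nitrile oxide `[CH:4]#[N+:9][O-:1]`, three atoms lie in a chain: C4, N9 and O1. C4 carries one hydrogen and no other substituent, and a triple bond joins it to N9. N9 bears a formal positive charge and O1 a formal negative charge, with a single bond drawn between them. In the imine `Cc1cccc(/[CH:3]=[N:8]/C)c1`, a double bond joins C3 and N8. C3 carries one hydrogen and an aromatic ring; this ring bears a methyl group meta to C3 and hydrogen at both positions ortho to it. N8 carries a methyl group and no hydrogen. Two bonds form: C4-N8 joins the carbon end of the nitrile oxide to the imine nitrogen, and O1-C3 joins its oxygen end to the imine carbon. C4-N9 drops to a double bond, and N8-C3 drops to a single bond. N9 and O1 stay bonded, with a single bond drawn on both sides of the arrow, and the product `Cc1cccc([C@@H:3]2[O:1][N:9]=[CH:4][N:8]2C)c1` carries neither formal charge. A five-membered ring is new in it, running through C3, O1, N9, C4 and N8. C4 now bears its hydrogen, N8 and a double bond to N9; C3 is a stereocentre bearing hydrogen, the aromatic ring, O1 and N8; N8 bears its methyl group, C3 and C4. The geometries come from B3LYP-D3(BJ)/def2-SVP; the barriers, electronic energies in the gas phase, count from the separated molecules. 15.1 kcal/mol at B3LYP/def2-SVP, 8.6 kcal/mol at B3LYP-D3(BJ)/def2-SVP: this step's barrier moves by -6.5 kcal/mol between the two. Eight of ten of the 66 steps of its class computed alike show a move between -9.1 kcal/mol and -5.9 kcal/mol, with a median of -7.9 kcal/mol: this step lies inside that span. The barrier at B3LYP/def2-SVP with the class's median added came within 2.0 kcal/mol of the barrier at B3LYP-D3(BJ)/def2-SVP in eight of ten or more of these steps: allow for as much on a next step of the class. For this step too the sum came within the allowance: 7.2 kcal/mol, 1.4 kcal/mol from its barrier at B3LYP-D3(BJ)/def2-SVP; taken as it is, the barrier at B3LYP/def2-SVP misses that at B3LYP-D3(BJ)/def2-SVP by 6.5 kcal/mol; this step is itself among the 66 steps counted.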